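Start with what you can read off the drawing, before any energy. Here is the first reaction: `C[Si](C)(C)[N:6]=[N+:5]=[N-:1].C[C:3]#[C:2]c1ncco1>>C[Si](C)(C)[n:6]1[n:5][n:1][c:2](-c2ncco2)[c:3]1C`. Take the azide `C[Si](C)(C)[N:6]=[N+:5]=[N-:1]`: N6 carries the trimethylsilyl group, and N1 is the terminal nitrogen. Take the alkyne `C[C:3]#[C:2]c1ncco1`: C3 carries a methyl group, and C2 carries the oxazol-2-yl group. N6-C3 forms, N1-C2 forms, and a ring of five atoms closes. The second reaction uses the same azide with `C[C:3]#[C:2]C(F)F`, where a difluoromethyl group stands on C2 in place of the oxazol-2-yl group. What has been changed, and where? One group, sitting directly on C2, an atom that gains a bond.

What would you expect from these structures alone? The forecaster reasoned that the barrier should depend mainly on how low the acceptor orbital of the alkyne sits and how easily the alkyne bends. The forecaster thought that the difluoromethyl group would pull density from the triple bond by induction alone and offer no conjugation. It expected the oxazol-2-yl ring to conjugate directly with the triple bond and to lower that orbital more. It also expected that ring to delocalize charge on the bending alkyne carbons and to reduce the distortion cost. The forecaster concluded that the oxazol-2-yl member would have the lower barrier, and it guessed a definite gap between the two.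

Here is how to read what comes: unless the sentence names something else, read every energy as electronic energy at ωB97M-V/def2-TZVP on geometries from B3LYP-D3(BJ)/def2-SVP in the gas phase and every barrier as measured from the complex of the two partners. On the direction of the effect: the blind forecast that the oxazol-2-yl member would have the lower barrier does not hold: the barrier in electronic energy above the complex of the two partners at ωB97M-V/def2-TZVP//B3LYP-D3(BJ)/def2-SVP in the gas phase for the oxazol-2-yl member, 29.8 kcal/mol, is higher than that for the difluoromethyl member, 27.4 kcal/mol. The blind forecast of 1.5 kcal/mol for the gap by which the oxazol-2-yl member would lie below the other, both barriers taken in electronic energy above the complex of the two partners at ωB97M-V/def2-TZVP//B3LYP-D3(BJ)/def2-SVP in the gas phase, came out 3.9 kcal/mol too large. So what does exchanging the group on C2 do to the barrier? The barrier in electronic energy above the complex of the two partners at ωB97M-V/def2-TZVP//B3LYP-D3(BJ)/def2-SVP in the gas phase of the oxazol-2-yl member lies 2.4 kcal/mol above that of the difluoromethyl member.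

Now look at each transition state in turn. Charges are IAO charges and bond orders are Wiberg bond orders in the IAO basis, at B3LYP-D3(BJ)/def2-SVP. The group stands on C2. The bond to ask about is therefore N1-C2, and beside it N6-C3. At the transition state of the difluoromethyl member, N1-C2 and N6-C3 are about equally far along. And in the other member? At the transition state of the oxazol-2-yl member, N6-C3 and N1-C2 are about equally far along. Where do these saddle points stand on the path? The transition state is early in both members. What about the charges on the four atoms that gain bonds, and the evenness of the bond changes? The two members are about the same in the mean share of their change in bond order that the two forming bonds have made, the charge on N6, the charge on N1, the charge on C3, the charge on C2 and the synchronicity, all at the transition state.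

Where does the step end? The reaction energy in electronic energy between the minima at the two ends of the path at ωB97M-V/def2-TZVP//B3LYP-D3(BJ)/def2-SVP in the gas phase for the oxazol-2-yl member, -62.3 kcal/mol, is higher than that for the difluoromethyl member, -63.8 kcal/mol.

One more pair of barriers is worth setting side by side. The difluoromethyl member has a barrier for the difluoromethyl member of 25.7 kcal/mol in electronic energy above the complex of the two partners at B3LYP-D3(BJ)/def2-SVP in the gas phase. The oxazol-2-yl member has a barrier for the oxazol-2-yl member of 27.6 kcal/mol in electronic energy above the complex of the two partners at B3LYP-D3(BJ)/def2-SVP in the gas phase.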